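`C=C[C:9]#[N+:5][O-:4].O=C1C=CC(=O)[CH:3]=[C:8]1Br`

What can be known before any calculation? Start with the atoms at the reacting double bond. The quinone ring has C3 and C8 joined by a double bond. C3 bears a hydrogen, C8 bears the group that varies, and each of the two is also bonded to a ring carbonyl carbon. The bromo member shows the whole change: `C=C[C:9]#[N+:5][O-:4].O=C1C=CC(=O)[CH:3]=[C:8]1Br>>C=C[C:9]1=[N:5][O:4][C@@:8]2(Br)C(=O)C=CC(=O)[C@@H:3]12`. The other reactant is the same in all four, `C=C[C:9]#[N+:5][O-:4]`, with a vinyl group on C9, and C9 is joined to N5, which carries O4.

Which bonds must change? C9-C3 forms, O4-C8 forms, C9-N5 drops from a triple to a double bond, and C3-C8 drops to a single bond. At the transition state the reacting atoms C9, N5, O4, C8 and C3 make a ring of five atoms. The labels are shared by all four members, so each position can be compared directly.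

What differs, then? Only the group on C8, and it stands on a reacting atom. In the product that carbon bears O4, C3, a ring carbonyl carbon and the group. Three members put a halogen there: bromo, chloro and fluoro. The methoxycarbonyl member, `COC(=O)C1=CC(=O)C=CC1=O`, puts the carbon of an ester group there.

From the structures alone the forecaster expected the ester group to be the strongest activator. The forecaster reasoned that it would withdraw through conjugation and place the most positive character on C3, where C9 attacks. It should also lower the acceptor orbital of the alkene most, and the forecaster expected that this member would have the lowest barrier. Fluorine was thought to withdraw most strongly among the halogens and to ease the approach of the oxygen at C8 by its small size. Chlorine should withdraw less and be larger. Bromine should withdraw least, and its size should hinder the oxygen at C8 most. The forecaster reasoned that the halogen barriers would rise from fluorine to chlorine to bromine.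

All of that is reasoning from drawings. A barrier needs a reference, and the reference comes next. Barriers are counted from the separated molecules; unless something else is named they are given in electronic energy, in the gas phase, at ωB97M-V/def2-TZVP//B3LYP-D3(BJ)/def2-SVP. On the four barriers themselves, the blind forecast that the barriers would rise in the order the methoxycarbonyl member, the fluoro member, the chloro member and the bromo member holds as far as the calculation tells them apart: in rising order of the barrier in electronic energy above the separated molecules at ωB97M-V/def2-TZVP//B3LYP-D3(BJ)/def2-SVP in the gas phase: the methoxycarbonyl member, 6.9 kcal/mol; the fluoro member, 9.5 kcal/mol, and the bromo member, 9.6 kcal/mol, and the chloro member, 9.7 kcal/mol, about the same. Across the series this amounts to a range of 2.8 kcal/mol between the lowest and the highest value of the barrier in electronic energy above the separated molecules at ωB97M-V/def2-TZVP//B3LYP-D3(BJ)/def2-SVP in the gas phase in the series.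

A sceptic asks what the method behind the geometries gives for the same step. For the methoxycarbonyl member the answer is a barrier of 1.3 kcal/mol in electronic energy above the separated molecules at B3LYP-D3(BJ)/def2-SVP in the gas phase for the methoxycarbonyl member. For the bromo member it is a barrier of 4.7 kcal/mol in electronic energy above the separated molecules at B3LYP-D3(BJ)/def2-SVP in the gas phase for the bromo member. The series then spans a range of 3.6 kcal/mol between the lowest and the highest value of the barrier in electronic energy above the separated molecules at B3LYP-D3(BJ)/def2-SVP in the gas phase in the series.

Does the reaction energy go along with the barrier? In rising order of the reaction energy in electronic energy between the separate, relaxed molecules of the two sides at ωB97M-V/def2-TZVP//B3LYP-D3(BJ)/def2-SVP in the gas phase: the fluoro member, -49.2 kcal/mol; the methoxycarbonyl member, -44.8 kcal/mol, and the chloro member, -44.0 kcal/mol, and the bromo member, -43.8 kcal/mol, about the same.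

The next question concerns the structure at the saddle point, and its terms need fixing. Bond orders are Wiberg bond orders in the IAO basis and charges are IAO charges, at B3LYP-D3(BJ)/def2-SVP. How far have the new bonds come there? The transition state is early in all four members. On average the two forming bonds stand at 29% of their change in bond order at the transition state of the methoxycarbonyl member, and on average the two forming bonds stand at 27% of their change in bond order at the transition state of the fluoro member. On average the two forming bonds stand at 28% of their change in bond order at the transition state of the bromo member, and on average the two forming bonds stand at 28% of their change in bond order at the transition state of the chloro member.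

How evenly do the two bonds change? In rising order of the synchronicity at the transition state: the bromo member, 0.72, and the chloro member, 0.73, and the methoxycarbonyl member, 0.74, about the same; the fluoro member, 0.80. For the ester, the two can be told apart: C9-C3 is further along than O4-C8 at the transition state of the methoxycarbonyl member. At the transition state of the bromo member, O4-C8 is less advanced than C9-C3, and at the transition state of the chloro member, O4-C8 is less advanced than C9-C3.

What remains to be known is where the charge sits on the two ring atoms under attack. Take the carbon that carries the hydrogen: in rising order of the charge on C3 at the transition state: the fluoro member, -0.24 e; the bromo member, -0.20 e, and the chloro member, -0.20 e, about the same; the methoxycarbonyl member, -0.17 e. Then the carbon that carries the group: in rising order of the charge on C8 at the transition state: the bromo member, -0.08 e, and the methoxycarbonyl member, -0.06 e, about the same; the chloro member, -0.02 e; the fluoro member, 0.30 e.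

And on the incoming atoms? The fluoro member has C9 with a charge of 0.07 e at the transition state of the fluoro member and O4 with a charge of -0.29 e. The methoxycarbonyl member has C9 with a charge of 0.08 e at the transition state of the methoxycarbonyl member and O4 with a charge of -0.27 e.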